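In `[CH:4]#[N+:7][CH2-:2].FC[C:8]#[CH:5]>>FC[C:8]1=[CH:5][CH2:2][N:7]=[CH:4]1`, the alkyne `[CH:5]#[C:8]CF` carries a fluoromethyl group on C8 and one hydrogen on its terminal carbon C5, while the nitrile ylide `[CH:4]#[N+:7][CH2-:2]` has one hydrogen on C4 and two on C2, with the formal positive charge on N7 and the formal negative charge on C2. The step drawn here, read from left to right, is a 1,3-dipolar cycloaddition of a nitrile ylide to an alkyne. Two bonds form: C4-C8 joins the ylide's one-hydrogen end to the substituted alkyne carbon, and C2-C5 joins its methylene end to the terminal alkyne carbon. The product `FC[C:8]1=[CH:5][CH2:2][N:7]=[CH:4]1` is a five-membered ring without formal charges, in which C8-C5, a triple bond in the alkyne, is a double bond, and N7 bears a double bond to C4.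

The geometries come from B3LYP-D3(BJ)/def2-SVP; the barriers, electronic energies in the gas phase, count from the separated molecules. At B3LYP-D3(BJ)/def2-SVP this step's barrier is 3.2 kcal/mol, at ωB97M-V/def2-TZVP 5.3 kcal/mol: a move by +2.1 kcal/mol. The class's own record, 143 steps computed alike: a median move of +2.8 kcal/mol, eight of ten from +2.2 kcal/mol to +3.5 kcal/mol: this step lies under the lower end of that span. Take the barrier at B3LYP-D3(BJ)/def2-SVP of a next step computed alike and add the median of its class; the barrier at ωB97M-V/def2-TZVP should lie within 0.7 kcal/mol of that: eight of ten or more of the counted steps lay inside. Left as it stands, this step's 3.2 kcal/mol at B3LYP-D3(BJ)/def2-SVP lies 2.1 kcal/mol from its barrier at ωB97M-V/def2-TZVP; once the median is added the distance is 0.7 kcal/mol (the sum: 6.0 kcal/mol): within the allowance; that allowance is the span's longer side from the median: a step can lie beyond the end nearer the median and within the allowance. This step is itself among the 143 steps counted.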